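Which groups stand on the reacting atoms? The reaction as drawn is `C/[N+:5]([O-:6])=[CH:2]/C1CC1.N#CC[CH:7]=[CH2:3]>>C[N:5]1[O:6][CH2:3][C@H:7](CC#N)[C@@H:2]1C1CC1`. In the nitrone `C/[N+:5]([O-:6])=[CH:2]/C1CC1`, C2 carries one hydrogen and a cyclopropyl group and is doubly bonded to N5. N5 bears a methyl group and a formal positive charge, and O6, bonded to N5, bears the formal negative charge. In the alkene `N#CC[CH:7]=[CH2:3]`, C3 is a methylene end, and C7 carries one hydrogen and a cyanomethyl group. One methylene carbon therefore separates the cyano group from C7.

Which ends of the two molecules join? The product `C[N:5]1[O:6][CH2:3][C@H:7](CC#N)[C@@H:2]1C1CC1` settles this by its connectivity. Its ring runs from N5 to O6, on to C3, on to C7, on to C2 and back to N5. So C2 is joined to C7, and O6 is joined to C3. The carbon with the cyclopropyl group thus meets the carbon with the cyanomethyl group, and the oxygen meets the methylene end.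

What happens to the bonds already present? C2-N5 drops to a single bond, and C7-C3 drops to a single bond. The nitrogen-oxygen bond stays in place and becomes part of the new ring. The formal charges on N5 and O6 are gone in the product. The three-membered ring of the cyclopropyl group and the cyano group take no part in these bond changes.

What kind of product is this? The product is a five-membered ring, an isoxazolidine. Its neighbouring ring carbons C2 and C7 are both stereocentres, and they carry the cyclopropyl and cyanomethyl groups.

Which saddle point stands between the two sides? The saddle point treated here has the exo shape. How high does it lie?

Energies are electronic, at B3LYP-D3(BJ)/def2-SVP; the barrier is counted from the complex of the two partners; each number in a solvent rests on single points at the gas-phase geometries and is set against the gas phase; 0.5 kcal/mol or less counts as about the same. For this exo saddle point, the calculation finds a barrier of 21.7 kcal/mol in the gas phase.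

For acetonitrile, the conductor-like model leaves the barrier unchanged to the tenth of a kcal/mol; SMD lowers it by 0.1 kcal/mol: both count as about the same as in the gas phase. For toluene, the conductor-like model leaves the barrier unchanged to the tenth of a kcal/mol; SMD raises it by 0.3 kcal/mol: both count as about the same as in the gas phase. In the conductor-like model the barrier comes out about the same in acetonitrile and in toluene: 0.0 kcal/mol apart.

Charges are IAO charges. The labelled atoms are C2, N5 and O6 of the nitrone and C7 and C3 of the alkene, and at them C2-C7 forms, O6-C3 forms, C2-N5 drops to a single bond and C7-C3 drops to a single bond. Signs aside, the labelled atoms bear 0.26 e less charge at the transition state than at the reactant end of the path. Of every 100 steps computed alike whose labelled atoms bear over 0.10 e less charge, signs aside, at the transition state, acetonitrile in the conductor-like model lowers the barrier in 31, leaves it about the same in 37 and raises it in 32: this step is one of the 37 with about the same barrier; in SMD acetonitrile leaves this step's barrier about the same.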